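How high is the barrier when this four-membered ring opens to the E-alkene, and how high when it opens to the Z-alkene?

Let us start with the drawing, `O=[C:6]1[CH:8]=[CH:2][C@:3]1(F)C1OCCO1`. Its small ring has four atoms and holds a ketone group and one double bond. C6 is the carbonyl carbon. C3 stands next to it and carries a fluorine atom and a ring substituent. That substituent is a five-membered ring with two oxygen atoms. C8 and C2 each bear one hydrogen and share the double bond; C8 is bonded to C6, and C2 is bonded to C3.

Now put the labels on the change: `O=[C:6]1[CH:8]=[CH:2][C@:3]1(F)C1OCCO1>>O=[C:6]=[CH:8]/[CH:2]=[C:3](/F)C1OCCO1`. C6-C3 breaks, and the small ring opens. C6-C8 rises to a double bond. C2-C3 rises to a double bond as well, and C8-C2 drops to a single bond.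

Both paths change the same bonds. They go by their products: the E-alkene path ends at `O=[C:6]=[CH:8]/[CH:2]=[C:3](/F)C1OCCO1`, and the Z-alkene path ends at `O=[C:6]=[CH:8]/[CH:2]=[C:3](\F)C1OCCO1`. These two drawings differ in how the fluorine atom and the ring substituent stand on C3 across the C2-C3 double bond.

That leaves three things open. How high is each barrier? What do the two transition states look like at C6-C3 and at the atoms C6 and C3? And how do the two products compare in energy?

A word on the energies first. Unless something else is named, an energy here is an electronic energy at ωB97M-V/def2-TZVP on geometries from B3LYP-D3(BJ)/def2-SVP in the gas phase, and a barrier is counted from the reactant at its lowest located minimum.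

Now follow the ring opening up to each saddle point. In the calculation, from the E-alkene path to the Z-alkene path the barrier in electronic energy above the reactant at its lowest located minimum at ωB97M-V/def2-TZVP//B3LYP-D3(BJ)/def2-SVP in the gas phase goes up by 8.0 kcal/mol, from 28.1 kcal/mol to 36.1 kcal/mol. As a verdict on the fork, the E-alkene path is favoured over the Z-alkene path, of the paths computed.

Next come the transition states themselves, and for them we need one more definition: the bond orders are of Wiberg's kind, in the IAO basis and the charges are IAO charges, at B3LYP-D3(BJ)/def2-SVP. How far has C6-C3 broken on each path, and what charges do C6 and C3 carry there? In the computed saddle points, the two paths are about the same in the share of its change in bond order that C6-C3 has made, the charge on C6 and the charge on C3, all at the transition state.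

Now the product side of each path. Set side by side, the reaction energy in electronic energy between the separate, relaxed molecules of the two sides at ωB97M-V/def2-TZVP//B3LYP-D3(BJ)/def2-SVP in the gas phase on the Z-alkene path, -4.4 kcal/mol, is lower than that on the E-alkene path, -1.1 kcal/mol.

A second view of the two barriers comes from the method that made the geometries: the barrier in electronic energy above the reactant at its lowest located minimum at B3LYP-D3(BJ)/def2-SVP in the gas phase on the E-alkene path, 24.2 kcal/mol, is lower than that on the Z-alkene path, 32.9 kcal/mol.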